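Student: How high is the barrier when the carboxamide carbon shifts from one carbon to another in `[H]/N=[C:1]([C:7](N)=O)/[CH:2]=[CH:5]/O>>N=[C:1]=[CH:2][CH:5](O)[C:7](N)=O`, and what does the saddle point look like?

Tutor: Let me begin with someone who saw only the drawn structures. The forecaster thought at once of a shift of the carboxamide carbon over a three-carbon unit, with that carbon bridging both termini at the transition state. The forecaster reasoned that the carbonyl group on the migrating carbon should help it keep partial bonding to both termini. The forecaster argued that the hydroxyl group would make its carbon a willing acceptor of the migrating group, and that the imine nitrogen could take up the electrons left behind. Even so, the forecaster judged the migration of a carbon atom to be intrinsically costly, and it reasoned that the product would give up a conjugated system. The forecaster therefore expected a high barrier. For the geometry, the forecaster pictured the migrating carbon roughly equidistant from the two termini, and it thought that the breaking bond should be a little shorter than the forming one because the product was thought to be the less stable side, but that reasoning is mistaken: by the Hammond postulate, a less stable product points to a later transition state, with the breaking bond more stretched. The forecaster concluded that the transition state would be central.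

Now read the structures yourself. The reactant is `[H]/N=[C:1]([C:7](N)=O)/[CH:2]=[CH:5]/O`, with C7 bonded to C1. The product is `N=[C:1]=[CH:2][CH:5](O)[C:7](N)=O`, with C7 bonded to C5. Between the two pictures C7-C5 forms and C7-C1 breaks. The drawn structures also show that C1-C2 rises to a double bond and C5-C2 drops to a single bond. At the saddle point the reacting atoms C1, C2, C5 and C7 form a ring of four atoms.

What does the geometry of that ring look like? The calculation gives 2.19 Å for C7-C5 and 2.11 Å for C7-C1 at the transition state. To judge what those distances mean for the bonding we need a convention: bond orders are Wiberg bond orders in the IAO basis and charges are IAO charges, at B3LYP-D3(BJ)/def2-SVP on the data set's geometries. On the two bonds to the migrating carbon, the calculation gives a C7-C5 bond order of 0.33 at the transition state and a C7-C1 bond order of 0.36. Within the three-carbon unit it gives a C1-C2 bond order of 1.50 and a C5-C2 bond order of 1.25. On the position of the saddle point between the two sides: on average the two forming and breaking bonds stand at 49% of their change in bond order.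

Then the energies, and a word on conventions: energies are given in electronic energy at B3LYP-D3/TZVP in the gas phase, unless something else is named, and a barrier is counted from the reactant as the data set optimised it on its own. The energies are the RGD1 data set's own, at B3LYP-D3/TZVP; the set assigned the saddle point to this reaction with a trained classifier and reports no path followed from it at a DFT level; bond orders and charges are ours, at B3LYP-D3(BJ)/def2-SVP on the data set's geometries. For the forward direction the calculation gives a 69.7 kcal/mol barrier in electronic energy at B3LYP-D3/TZVP in the gas phase (above the reactant as the data set optimised it on its own). Between the two sides it gives a 9.2 kcal/mol reaction energy in electronic energy at B3LYP-D3/TZVP in the gas phase (between the molecules of the two sides, each as the data set optimised it on its own). For the way back it gives a reverse barrier in electronic energy at B3LYP-D3/TZVP in the gas phase (above the product as the data set optimised it on its own) that comes to 60.5 kcal/mol.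

Now the verdicts, item by item. On the forming bond: the blind forecast of 2.15 Å for C7-C5 at the transition state came out 0.04 Å too short, which counts as a hit. On the breaking bond: the forecast of 2.05 Å for C7-C1 came out 0.06 Å too short, which counts as a hit. On the look of the saddle point: the blind forecast that the transition state would be central holds: the saddle point is central. On the height you asked about: the blind forecast of 40.0 kcal/mol for the barrier in electronic energy at B3LYP-D3/TZVP in the gas phase (above the reactant as the data set optimised it on its own) came out 29.7 kcal/mol too low.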